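`c1cncc([C:1](c2cccnc2)=[CH:9][CH2:8][N:3]=[N+:6]=[N-:5])c1`

N5-C1 has to be made and N3-C8 broken in `c1cncc([C:1](c2cccnc2)=[CH:9][CH2:8][N:3]=[N+:6]=[N-:5])c1>>c1cncc([C:1](c2cccnc2)([N:5]=[N+:6]=[N-:3])[CH:9]=[CH2:8])c1`: what does this step consist of?

As drawn, from left to right, this step is a [3,3]-sigmatropic shift of an allylic azide (Winstein rearrangement).

The reactant, `[N-:5]=[N+:6]=[N:3][CH2:8][CH:9]=[C:1](c1cccnc1)c1cccnc1`, is an allylic azide: the azide chain N3, N6, N5 is bound through N3 to the methylene carbon C8. C8 is joined to C9, a carbon with one hydrogen, and C9 is double-bonded to C1. C1 carries two pyridine rings. Each ring is six-membered with one nitrogen and is bound through the carbon meta to that nitrogen. As drawn, N6 bears the positive charge and N5, at the free end of the chain, the negative one.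

The product, `[CH2:8]=[CH:9][C:1]([N:5]=[N+:6]=[N-:3])(c1cccnc1)c1cccnc1`, is again an allylic azide, with the chain bound the other way round: N5 stands on C1, N6 is the middle atom, and N3 is the free end with the negative charge. N5-C1 is the new bond, and N3-C8 is lost. C8-C9 rises to a double bond, which leaves C8 as a terminal methylene carbon, and C9-C1 drops to a single bond. C1, a doubly bonded carbon in the reactant, carries four single bonds in the product: to N5, to C9 and to the two pyridine rings.

Each reaction energy is taken between the reactant and the product, each at its lowest located minimum; one set of geometries, optimised at B3LYP-D3(BJ)/def2-SVP, serves both levels; the energies are electronic, in the gas phase. This step's reaction energy is 6.2 kcal/mol at M06-2X/def2-TZVP and 5.3 kcal/mol at ωB97M-V/def2-TZVP, a shift of -0.9 kcal/mol. For this class (108 counted steps), the shift has a median of -0.7 kcal/mol, eight of ten from -1.0 kcal/mol to -0.1 kcal/mol; this step is among those counted and lies inside that span. For a further step of this class, the estimate of the reaction energy at ωB97M-V/def2-TZVP is the value at M06-2X/def2-TZVP less 0.7 kcal/mol, with a margin of 0.6 kcal/mol, as far as that span reaches from the median; that margin is on the change of level alone. Applied to this step, the rule turns 6.2 kcal/mol into 5.5 kcal/mol (less 0.7 kcal/mol); the value computed at ωB97M-V/def2-TZVP is 5.3 kcal/mol, a gap of 0.2 kcal/mol, inside the margin.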